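`[Pd+:1](<-[P:3](C(C)C)(C(C)C)C(C)C)([c:5]1c(CO/N=C\c2c(nn(c2Oc2ccc(OC)cc2)C)C)n(nc1CC)C)<-[OH:2][B-:4](O)(O)[c:6]1sccc1`

Pd1 keeps P3 and C5 through the whole step, O2 stays on Pd1, and B4 keeps all its oxygens. I write the step out. `[Pd+:1](<-[P:3](C(C)C)(C(C)C)C(C)C)([c:5]1c(CO/N=C\c2c(nn(c2Oc2ccc(OC)cc2)C)C)n(nc1CC)C)<-[OH:2][B-:4](O)(O)[c:6]1sccc1>>[Pd:1](<-[OH:2][B:4](O)O)([c:6]1sccc1)(<-[P:3](C(C)C)(C(C)C)C(C)C)[c:5]1c(CO/N=C\c2c(C)nn(c2Oc2ccc(cc2)OC)C)n(C)nc1CC` On Pd1 I read P3, C5 and O2. P3 belongs to triisopropylphosphine. C5 belongs to a pyrazole ring, flanked by an ethyl group on one side and a side chain on the other. That chain runs through an oxime ether to a second pyrazole, which carries a methoxyphenoxy group. B4 carries O2, hydroxyl groups and C6, and C6 sits in a thiophene ring, bonded to sulfur. C6 already touches Pd1 at the start, though the drawing shows no bond between the two. The step is the transmetalation of an aryl boronate to palladium. The bond Pd1-C6 is completed, and C6-B4 is lost. The source of both energies and geometries is OrbMol v2, which is a neural network potential.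

The forecaster saw palladium as a T-shaped cation, with P3 opposite the thienyl contact and O2 opposite the strongly donating C5. It reasoned that C6 already partly filled the open site and that the ring through Pd1, O2, B4 and C6 stood preorganised, leaving little reorganisation to pay for. Thiophene struck it as electron-rich and its carbon as a good nucleophile, while tetrahedral boron with its negative charge looked ready to release that carbon to a cationic metal. It therefore called the barrier low, with an early-to-central saddle point, the main costs being ring strain and some crowding of the isopropyl groups against the pyrazole. It judged the step clearly downhill, as the gas-phase charge separation collapsed into a neutral square-planar palladium centre with a full covalent bond to C6 and a weak dative contact from boric acid through O2. At the saddle point it pictured the forming bond still well stretched and the breaking bond only partly stretched.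

How tall is the climb? Gas-phase electronic energy is meant, measured from the starting form, where nothing else is named. I find a barrier of 11.6 kcal/mol in electronic energy. The path was traced from a single starting conformer. Next comes a free energy barrier of 10.9 kcal/mol at 298 K (low modes after Grimme). On the barrier in electronic energy the forecaster said 8.0 kcal/mol, which is 3.6 kcal/mol too low. I note 15.8 kcal/mol in electronic energy for the reverse step. Where does the step end? The second minimum sits 4.2 kcal/mol below the first in electronic energy. In free energy at 298 K the end lies at -5.3 kcal/mol against the start. The guess of -18.0 kcal/mol for end minus start in electronic energy ended up 13.8 kcal/mol too low. The potential was built to copy ωB97M-V with def2-TZVPD.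

How far do the bonds move? Pd1-C6 is 2.58 Å in the starting form, 2.13 Å at the top of the barrier and 2.03 Å in the final form. On the forming bond at the saddle point the forecaster offered 2.25 Å, which is 0.12 Å too long. C6-B4 goes from 1.64 Å in the starting form to 1.96 Å at the top of the barrier. For the breaking bond at the saddle point the forecast stood at 1.82 Å, 0.14 Å too short. Now the metal. Around Pd1, C6 faces P3 and O2 faces C5 at the top of the barrier. The angle C5-Pd1-O2 reads 170° at the top of the barrier, against 172° in the starting form and 167° in the final form. The angle Pd1-C6-B4 is 86° in the starting form and 79° at the top of the barrier. Boron next. B4-O2 is 1.57 Å in the starting form, 1.48 Å at the top of the barrier and 1.40 Å in the final form. The sum of the three oxygen-boron-oxygen angles at B4 reads 340° at the top of the barrier, against 328° in the starting form and 360° in the final form. That ends my list. No further arrangement of the groups round palladium was computed.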